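What exactly changes, atom by atom, when this formate ester comes apart?

Take the reaction as drawn, `C[C@H:2](C(F)(F)F)[CH2:6][O:5][CH:8]=[O:3]>>C[C:2](C(F)(F)F)=[CH2:6].[O:5]=[CH:8][OH:3]`, and read off the groups at its reacting atoms. As drawn, from left to right, this step is an ester pyrolysis (syn elimination of an acid from a carboxylic or carbonic ester).

The left side holds a single molecule, the formate ester `C[C@@H:2]([CH2:6][O:5][CH:8]=[O:3])C(F)(F)F`. C2 carries a methyl group, a trifluoromethyl group and the hydrogen H2, and with C6 as its fourth neighbour it is a stereocentre as drawn. C6 is a methylene carbon bonded to the ester oxygen O5. C8 is the formyl carbon, with its own hydrogen, and it is bonded to O5 and to the carbonyl oxygen O3. The right side holds two molecules: the alkene `C=C(C)C(F)(F)F` and formic acid `O=CO`.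

Now the bonds. H2-C2 breaks, and H2-O3 is a new bond. C6-O5 breaks, and this is the bond that parts the two product molecules. C2-C6 rises to a double bond. O5-C8 rises to a double bond, and C8-O3 drops to a single bond. The ester oxygen O5 of the left side is the carbonyl oxygen of formic acid, and the carbonyl oxygen O3 is its hydroxyl oxygen. At the transition state the reacting atoms form a ring of six atoms: C2, H2, O3, C8, O5 and C6. The alkene has no stereocentre at C2.

Geometries, harmonic frequencies and energies are all computed at B3LYP-D3(BJ)/def2-SVP in the gas phase; both reaction energies are differences between the separate, relaxed molecules of the two sides, product side less reactant side; throughout this class one molecule becomes two. The correction of this step is -3.5 kcal/mol: its reaction energy is 19.9 kcal/mol in electronic energy and 16.4 kcal/mol with zero-point energy. Every vibration keeps some energy even at absolute zero, its zero-point energy; one molecule ends as two, so some vibrations have turned into free motion, and the product side holds less zero-point energy. Taking every class together, over 8,144 computed steps in which one molecule becomes two, none larger than 24 non-hydrogen atoms, around a median of -3.8 kcal/mol, four in five of the corrections lie from -5.0 kcal/mol to -2.4 kcal/mol; without a class to go by, the estimate is the electronic reaction energy less 3.8 kcal/mol, give or take 1.4 kcal/mol. Among 226 counted steps of this class the median correction is -3.0 kcal/mol; -3.5 kcal/mol to -2.4 kcal/mol holds four in five; this step's own correction lies at the lower end of that range. For a further step of the class: take 3.0 kcal/mol off its electronic reaction energy to obtain the one with zero-point energy; margin 0.6 kcal/mol, as far as that range reaches from the median; neither margin says how accurate a reaction energy is at this level: each measures the spread of the correction. The coarser rule, worked on this step, gives 16.1 kcal/mol where the calculation has 16.4 kcal/mol: 0.3 kcal/mol apart, inside the coarser rule's margin of 1.4 kcal/mol. The class's rule yields 19.9 kcal/mol less 3.0 kcal/mol, that is 16.9 kcal/mol, and leaves 0.5 kcal/mol to the computed 16.4 kcal/mol: inside the class's margin of 0.6 kcal/mol; the nearer estimate is the coarser one.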